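`COC(=O)C[N:7]=[N+:6]=[N-:1].c1cc([C:8]#[CH:9])ccn1`

Start at the reacting atoms of this drawing, where N7 carries a methylene group and C8 carries a pyridine ring: `COC(=O)C[N:7]=[N+:6]=[N-:1].c1cc([C:8]#[CH:9])ccn1>>COC(=O)C[n:7]1[n:6][n:1][cH:9][c:8]1-c1ccncc1`. The step drawn here, read from left to right, is a 1,3-dipolar cycloaddition of an azide to an alkyne. What is the molecule on the left of the plus sign? It is an organic azide, a chain of three nitrogens running N7, N6, N1. N6 bears a formal positive charge and N1 a formal negative charge. The methylene group on N7 is bonded to the carbonyl carbon of a methyl ester. And its partner? That is a terminal alkyne: C8 and C9 share a triple bond, and C9 carries one hydrogen. C8 is bonded to the ring carbon of the pyridine that stands opposite the ring nitrogen. What do you find on the right? You find one molecule with a new five-membered ring, made of three nitrogens and two carbons, and with no formal charges. Which bonds are new? Two bonds form, N7-C8 and N1-C9. Which bonds are gone? The drawing breaks none. N6-N1 is drawn as a double bond in the azide and as a ring bond in the product. C8-C9, the triple bond of the alkyne, is drawn as a ring bond on the product side. Where do the two groups end up? Across the new bond N7-C8, the methylene group and the pyridine ring stand on neighbouring ring atoms. The two levels differ in how the energy is computed, not in the structures: the geometries are those of B3LYP-D3(BJ)/def2-SVP; a reaction energy is the difference between the separate, relaxed molecules of the two sides; the energies are electronic, in the gas phase. This step's reaction energy is -70.4 kcal/mol at M06-2X/def2-TZVP and -74.3 kcal/mol at ωB97M-V/def2-TZVP, a shift of -3.9 kcal/mol. Among the 427 steps counted for this class, the shift has a median of -3.5 kcal/mol, eight of ten from -4.5 kcal/mol to -3.1 kcal/mol; among those counted, this step lies inside that span. Given a further step of the class, the reaction energy at ωB97M-V/def2-TZVP is estimated as the one at M06-2X/def2-TZVP less 3.5 kcal/mol, usually to within 1.0 kcal/mol (how far that span reaches from its median); it is the shift's spread that the margin measures: how near either level comes to the true value is another matter. On this step: -70.4 kcal/mol less 3.5 kcal/mol gives -73.9 kcal/mol, where ωB97M-V/def2-TZVP gives -74.3 kcal/mol; the two values lie 0.4 kcal/mol apart, inside the margin.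

How often such an estimate holds was counted on some computed cases of the class; for further cases it may hold less often.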